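`C[C:9](=[O:5])[C:4](c1cccnc1)=[C:8]=[O:7].[CH2:2]=[O:10]>>C[C:9]1=[C:4](c2cccnc2)[C:8](=[O:7])[O:10][CH2:2][O:5]1`

`C[C:9](=[O:5])[C:4](c1ncco1)=[C:8]=[O:7].[CH2:2]=[O:10]>>C[C:9]1=[C:4](c2ncco2)[C:8](=[O:7])[O:10][CH2:2][O:5]1`

Taken from left to right as drawn, the one reaction is a [4+2] cycloaddition of an alpha-oxoketene with a carbonyl compound to a 1,3-dioxin-4-one and so is the other.

The 3-pyridyl member and the oxazol-2-yl member have the same partner on the left-hand side: formaldehyde, with C2 double-bonded to O10. The other molecule on that side has, in both members, an acetyl group on C4, with C9 double-bonded to O5; C4 is double-bonded to C8, and C8 to O7. The right-hand side of each reaction holds a single molecule containing a six-membered ring. That ring runs from C9 through C4, C8, O10, C2 and O5 back to C9. Two bonds form in both members: O5-C2 and C8-O10. O5-C9 drops to a single bond, C4-C8 drops to a single bond and C2-O10 drops to a single bond; C9-C4 rises to a double bond. The one group that differs stands on C4: a 3-pyridyl ring in the 3-pyridyl member, an oxazol-2-yl ring in the oxazol-2-yl member. It is bound to C4 on both sides of each reaction. C4 is an atom whose bonds change, as an end of both C9-C4 and C4-C8. Of the new bonds, C8-O10 stands on a neighbour of C4, and O5-C2 lies further off, with C9 between C4 and O5.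

Reactants and products keep their gas-phase structures, and the solvent model is applied to these in a single-point calculation; the reaction energies compared are electronic ones, from the single level B3LYP-D3(BJ)/def2-SVP; two reaction energies within 1.0 kcal/mol of each other are too close to call; otherwise the more negative one is named as the lower; right-hand side less left-hand side, taken between the separate, relaxed molecules of the two sides: that is either member's reaction energy.

In the gas phase the reaction energy of the 3-pyridyl member is -38.4 kcal/mol and that of the oxazol-2-yl member -36.9 kcal/mol, so that the 3-pyridyl member lies 1.5 kcal/mol lower.

Taken in a conductor-like polarizable continuum model of acetonitrile, the reaction energy is -37.4 kcal/mol in the 3-pyridyl member's case and -37.2 kcal/mol in the oxazol-2-yl member's: too close to call, the difference being 0.2 kcal/mol.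

Subtracting the 3-pyridyl member's reaction energy from the oxazol-2-yl member's gives the energy of a formal exchange: the oxazol-2-yl member's reaction forwards, the 3-pyridyl member's backwards.

From the gas phase to the conductor-like model of acetonitrile, +1.0 kcal/mol is the shift of the 3-pyridyl member's reaction energy and -0.3 kcal/mol that of the oxazol-2-yl member's; the difference was +1.5 kcal/mol and becomes +0.2 kcal/mol: a change of 1.3 kcal/mol.

Within the class (824 counted pairs from 468 reactions), 0.5 kcal/mol is the median size of a difference's change, 1.7 kcal/mol that of a reaction energy's shift; in eight pairs out of ten the change is 1.1 kcal/mol or less; of 551 pairs with a lower member in the gas phase, that member is still the lower in the conductor-like model of acetonitrile in 502, the other one in 1, and the call is too close in 48; this pair is part of that count.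

On a further pair from this class, estimate the difference in the conductor-like model of acetonitrile by the one in the gas phase; eight times out of ten the two lie within 1.1 kcal/mol; of the 551 ranked pairs the ranking survives in 502; the 0.5 kcal/mol of a difference compares with 1.7 kcal/mol for a reaction energy on its own: at least double; agreement between the two settings is counted; the accuracy of the continuum model is a separate matter.

For this pair the rule is off by 1.3 kcal/mol, a miss outside the 1.1 kcal/mol that covers eight pairs in ten; the ranking that can be given in the gas phase, with the 3-pyridyl member lower, is too close to call in the conductor-like model of acetonitrile.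

How often such an estimate holds was counted on some computed cases of the class; for further cases it may hold less often.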